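Start with what sits on the reacting carbons. The diene `Cl[C:8]1=[CH:3][CH:2]=[CH:6]C1` is a five-membered ring whose diene runs C8, C3, C2, C6, with a methylene group closing the ring between C6 and C8. C8 carries a chlorine, while C6 carries only hydrogen. The partner `O=C1[CH:1]=[CH:7]C(=O)C(F)=C1` is a six-membered ring with two carbonyl groups. Its reacting alkene C7-C1 bears hydrogen at both ends and has a carbonyl carbon next to each end. The fluorine sits on the other alkene of that ring, away from the reacting atoms. In the step, C8-C7 forms and C6-C1 forms. C8-C3 drops to a single bond, C2-C6 drops to a single bond, C7-C1 drops to a single bond, and C3-C2 rises to a double bond. The product is `O=C1C=C(F)C(=O)[C@H]2[C@@H]1[C@@H]1C=C[C@@]2(Cl)C1`, with the chlorine on a bridgehead carbon. The reacting atoms form a ring of six atoms at the transition state, and the path treated is the exo one.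

From the structures alone, the forecaster reasoned that the two carbonyl groups beside the alkene, helped by the distant fluorine, should make the climb an easy one for this kind of addition. It thought that the ring-locked diene would have little to pay on the way up. The chlorine on C8 was expected to add a small cost. For the reaction energy, the forecaster argued that trading two pi bonds for two sigma bonds should release plenty of energy, and it reasoned that lost conjugation and the bicyclic frame would take some of it back.

A convention comes before any energy: unless something else is named, an energy here is an electronic energy at ωB97M-V/def2-TZVP on geometries from B3LYP-D3(BJ)/def2-SVP in the gas phase, and a barrier is counted from the separated molecules. For this saddle point the calculation gives a barrier of 12.2 kcal/mol in electronic energy above the separated molecules at ωB97M-V/def2-TZVP//B3LYP-D3(BJ)/def2-SVP in the gas phase. The blind forecast of 14.0 kcal/mol for the barrier in electronic energy above the separated molecules at ωB97M-V/def2-TZVP//B3LYP-D3(BJ)/def2-SVP in the gas phase was 1.8 kcal/mol too high, which counts as a hit. Across the whole step it finds a reaction energy of -26.9 kcal/mol in electronic energy between the separate, relaxed molecules of the two sides at ωB97M-V/def2-TZVP//B3LYP-D3(BJ)/def2-SVP in the gas phase. On that energy, the blind forecast of -26.0 kcal/mol for the reaction energy in electronic energy between the separate, relaxed molecules of the two sides at ωB97M-V/def2-TZVP//B3LYP-D3(BJ)/def2-SVP in the gas phase was 0.9 kcal/mol too high, which counts as a hit.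

From where else can the count begin? With a second starting point, the same saddle point means a barrier of 18.4 kcal/mol in electronic energy above the complex of the two partners at ωB97M-V/def2-TZVP//B3LYP-D3(BJ)/def2-SVP in the gas phase. At the geometry's own level, counted from the complex of the two partners the barrier in electronic energy at B3LYP-D3(BJ)/def2-SVP in the gas phase is 8.6 kcal/mol higher than counted from the separated molecules. Keep basis-set superposition in mind: with a double-zeta basis, partners that sit close use each other's basis functions, so the complex and the saddle point both come out a few kcal/mol too low relative to the separated molecules.

Next, the same geometries at other levels: on the geometries optimised at B3LYP-D3(BJ)/def2-SVP, the saddle point's and those of the minima on both sides, the barrier in electronic energy above the separated molecules in the gas phase comes to 5.6 kcal/mol at B3LYP-D3(BJ)/def2-SVP, 9.1 kcal/mol at M06-2X/6-311+G(d,p), 10.2 kcal/mol at ωB97X-D/def2-SVP and 12.2 kcal/mol at ωB97M-V/def2-TZVP. Against the geometry's own level, in electronic energy in the gas phase, the change from B3LYP-D3(BJ)/def2-SVP to M06-2X/6-311+G(d,p)//B3LYP-D3(BJ)/def2-SVP raises the barrier, counted from the separated molecules, by 3.5 kcal/mol. Likewise, in electronic energy in the gas phase, the change from B3LYP-D3(BJ)/def2-SVP to ωB97X-D/def2-SVP//B3LYP-D3(BJ)/def2-SVP raises the barrier, counted from the separated molecules, by 4.6 kcal/mol.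

The solvent models come at the end. For acetonitrile, going from the gas phase to a conductor-like polarizable continuum model of acetonitrile at B3LYP-D3(BJ)/def2-SVP, in electronic energy, lowers the barrier, counted from the separated molecules, by 1.1 kcal/mol. With the other model of that solvent, going from the gas phase to the SMD (solvation model based on density) continuum model of acetonitrile at B3LYP-D3(BJ)/def2-SVP, in electronic energy, moves the barrier, counted from the separated molecules, by 0.5 kcal/mol, which counts as about the same. For toluene, going from the gas phase to a conductor-like polarizable continuum model of toluene at B3LYP-D3(BJ)/def2-SVP, in electronic energy, moves the barrier, counted from the separated molecules, by 0.5 kcal/mol, which counts as about the same. Finally, going from the gas phase to the SMD (solvation model based on density) continuum model of toluene at B3LYP-D3(BJ)/def2-SVP, in electronic energy, raises the barrier, counted from the separated molecules, by 1.5 kcal/mol.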